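A: On seeing `CC1(C)C[C@@H]2[C@H]1CC[C@@]1(C)OC[C@]2([OH:1])CC[C@@H]1O.CN(C)c1cc[n+:7]([C:8](C)=O)cc1.CC(C)[C:6](=O)[O-:3]>>CC1(C)C[C@@H]2[C@H]1CC[C@@]1(C)OC[C@]2([O:1][C:8](C)=O)CC[C@@H]1O.CC(C)[C:6](=O)[OH:3].CN(C)c1cc[n:7]cc1` the forecaster pictured a tight ion pair with the carboxylate against the pyridinium ring.

B: What did it have to go on?

A: The forecaster had the structures, the bonds that change, the method and the questions, and no number.

B: And what is the step?

A: The drawing shows an acyl transfer from an acyl pyridinium ion to an alcohol, with a carboxylate taking the proton.

B: What did the ion pair mean for the barrier?

A: The forecaster reasoned that electrostatics would strongly stabilise the pair. It concluded that the well would be deep.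

B: What should help the reaction, then?

A: The acyl pyridinium should be very electrophilic, with a long and weak carbon-nitrogen bond. The forecaster argued that the carboxylate would make the alcohol far more nucleophilic as the proton shifted. It expected both effects to bring the barrier down.

B: And what should work against them?

A: The approach of O1 to C8 should be hindered, with O1 on a fully substituted ring carbon. The ion pair would have to reorganise to bring the three partners into line. The forecaster thought the amino group would make the pyridine a slightly poorer leaving group. It judged these effects against the others and named a barrier.

B: What did it want at the saddle point?

A: The forecaster expected C8-N7 to be noticeably stretched. It reasoned that the pyridine would be a good leaving group and the adduct barely bound. The proton should be well advanced in its transfer. The forecaster argued that a hindered oxygen would need nucleophilic character from the carboxylate in order to bond. It expected O1-H1 to be clearly stretched and close to shared between the two oxygens.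

B: Then to the energies.

A: The energies and coordinates rest on a neural network potential named OrbMol v2. The potential approximates ωB97M-V/def2-TZVPD. Electronic energies were corrected by a small network taught on related steps at the potential's target DFT level. Values are gas-phase electronic energy, counted from the path's first minimum; at the start of the path the molecules lie together as one complex. For the step as a whole the calculation finds an energy change of -16.1 kcal/mol, from start to end of the path, where the products remain together as one complex.

B: How high is the climb?

A: It comes out as a barrier of 12.7 kcal/mol. The blind forecast of 13.0 kcal/mol for the barrier lies 0.3 kcal/mol over the calculated value. A single arrangement and conformer of the partners was followed, and a lower one may exist.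

B: Now the bonds. What stands between the hydroxyl oxygen and the acetyl carbon?

A: Bond orders are Wiberg values, computed with GFN2-xTB. The optimised structures give O1-C8 of length 1.86 Å at the saddle, beside O1-C8 at 1.36 Å at the path's end. The bond orders add O1-C8 with a bond order of 0.42 in the transition structure.

B: And on the carboxylate side?

A: There the proton shows H1-O3 of length 1.20 Å at the saddle point, beside H1-O3 at 0.98 Å at the path's product end. That side also carries H1-O3 with a bond order of 0.44 at the transition state and C6-O3 with a bond order of 1.30.

B: What of the bond to the pyridine nitrogen?

A: Its computed bond order gives C8-N7 with a bond order of 0.80. Its lengths are a C8-N7 distance of 1.46 Å at the reactant end of the path and a C8-N7 distance of 1.55 Å at the saddle point. The forecast of 1.75 Å for C8-N7 is 0.20 Å longer than the calculated value.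

B: That leaves the hydroxyl bond.

A: It carries O1-H1 with a bond order of 0.39. In the calculation its lengths are an O1-H1 distance of 0.99 Å at the path's start and an O1-H1 distance of 1.22 Å in the transition state. The guess of 1.20 Å for O1-H1 is 0.02 Å shorter than the calculated value. Zero-point energy is not part of the electronic energies, and a hydrogen moves in this step. The path ends with the pyridine off the carbon, and a shallow adduct in between cannot be ruled out at the reference level.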